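Start with the ring of five atoms in which the bonds change, and keep this reaction in front of you while we go through it: `COC(=O)[C:7](C#N)=[N+:3]=[N-:8].c1csc([C:9]#[CH:1])c1>>COC(=O)[C@@:7]1(C#N)[N:3]=[N:8][CH:1]=[C:9]1c1cccs1`. The step drawn here, read from left to right, is a 1,3-dipolar cycloaddition of a diazo compound to an alkyne.

Now read the labels, because you will need them all the way along. On the left, C7 carries the ester group and the cyano group and is joined to N3, and N3 is joined to the terminal N8. As drawn, N3 bears the positive formal charge and N8 the negative one. In the other partner, C9 carries the thiophene ring and is triply bonded to C1, which bears the hydrogen.

What do you see in the drawn product? C7 is now bonded to C9 and N8 to C1, so two bonds form and the ring C7, N3, N8, C1, C9 closes. C7 keeps both of its groups. C7-N3 drops to a single bond. C9-C1 is triple on the left and double on the right, inside the ring. The formal charges are gone.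

So what is open for you? Where on the path does the transition state lie, how high is the barrier, and how far have the forming bonds come at that point? Two conventions, and then we walk the path from the reactant end. By bond order is meant the Wiberg bond order in the IAO basis, by charge the IAO charge. Also, unless something else is named, an energy here is an electronic energy at B3LYP-D3(BJ)/def2-SVP in the gas phase and a barrier is counted from the complex of the two partners. The path runs in one stage.

Where does the transition state lie? The transition state comes at 34% of the stretch of the path in which the bonds change. Put your eye on the pair C7 and C9, and on the pair N8 and C1: once 34% of the stretch of the path in which the bonds change lies behind, the electronic energy at B3LYP-D3(BJ)/def2-SVP in the gas phase has come to 23.4 kcal/mol above the complex of the two partners; C7-C9 measures 2.42 Å (bond order 0.22), N8-C1 measures 2.00 Å (0.42).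

How far have the two forming bonds come at the transition state? At the transition state the two forming bonds stand, on average, at 30% of their change in bond order; under 40% counts as early and over 60% as late, so it is early; the per cent of the stretch measures something else, the place on the way.

And how high is the barrier? In the calculation the step has a barrier of 23.4 kcal/mol in electronic energy above the complex of the two partners at B3LYP-D3(BJ)/def2-SVP in the gas phase. Right beside it stands a barrier of 28.5 kcal/mol in electronic energy above the complex of the two partners at ωB97M-V/def2-TZVP//B3LYP-D3(BJ)/def2-SVP in the gas phase.

Now go on down the path, and stay with C7-C9 and N8-C1: once 97% of the stretch of the path in which the bonds change lies behind, the electronic energy at B3LYP-D3(BJ)/def2-SVP in the gas phase has come to 19.9 kcal/mol below the complex of the two partners; C7-C9 measures 1.65 Å (bond order 0.87), N8-C1 measures 1.44 Å (1.09). Mind you, the point at 97% of that stretch is not the path's end: its energy stands 12.6 kcal/mol above the minimum at the product end of the path. The calculation gives a -32.5 kcal/mol reaction energy in electronic energy between the minima at the two ends of the path at B3LYP-D3(BJ)/def2-SVP in the gas phase.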